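`CC[N:4]=[N+:8]=[N-:7].COC(=O)OC[C:2]#[CH:3]`

An ethyl group sits on N4 and a carbonate-bearing methylene sits on C2 in `CC[N:4]=[N+:8]=[N-:7].COC(=O)OC[C:2]#[CH:3]>>CC[n:4]1[n:8][n:7][cH:3][c:2]1COC(=O)OC`, the reaction of the ethyl member. C3, the other alkyne carbon, bears a hydrogen. As drawn, N8 in the middle of the azide carries the formal positive charge and N7 at its end carries the formal negative charge. Two bonds form in every member, N4-C2 and N7-C3. The alkyne `C#CCOC(=O)OC` stays the same throughout. The product `CCn1nncc1COC(=O)OC` is a triazole, a ring of five atoms. In this ring the carbon bearing the carbonate arm is bonded to the nitrogen bearing the varied group.

That group is the one thing that changes from azide to azide: `CC[N:4]=[N+:8]=[N-:7]`, `COC[N:4]=[N+:8]=[N-:7]`, `C=C[N:4]=[N+:8]=[N-:7]`, `C=CC[N:4]=[N+:8]=[N-:7]` and `C[N:4]=[N+:8]=[N-:7]`. In the ethyl, methoxymethyl and allyl members a methylene stands on N4, and the difference lies at the next atom out: a methyl carbon, an ether oxygen, a carbon of a double bond. In the vinyl member a carbon of a double bond stands directly on N4. In the methyl member a single carbon with three hydrogens stands there. Each varied group is thus attached to a reacting atom, and the carbonate arm is attached to the carbon that N4 bonds to.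

From the structures one would expect two things to matter: how the group would shift the electron levels of the azide, and how much room it would leave at N4-C2. The forecaster reasoned that conjugation would bring the frontier levels of the vinyl azide closer to those of the alkyne and would persist at the transition state. The forecaster expected that the vinyl member would have the lowest barrier. The oxygen of the methoxymethyl group was thought to lower the azide levels by induction, and that member should come next. The forecaster judged that methyl would come after it because the smallest group would leave the most room at N4-C2. Allyl was expected to sit slightly below ethyl because its double bond might withdraw weakly and might offer some dispersive contact with the carbonate arm. The forecaster reasoned that ethyl would have the highest barrier because a purely donating group larger than methyl would bring no compensating attraction.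

The calculation supplies the energies, and unless something else is named, barriers are counted from the separated molecules and given in electronic energy, in the gas phase, at ωB97M-V/def2-TZVP//B3LYP-D3(BJ)/def2-SVP. The blind forecast that the barriers would rise in the order the vinyl member, the methoxymethyl member, the methyl member, the allyl member and the ethyl member does not hold: in rising order of the barrier in electronic energy above the separated molecules at ωB97M-V/def2-TZVP//B3LYP-D3(BJ)/def2-SVP in the gas phase: the allyl member, 16.2 kcal/mol, and the methoxymethyl member, 16.5 kcal/mol, and the ethyl member, 16.9 kcal/mol, about the same; the methyl member, 18.1 kcal/mol, and the vinyl member, 19.1 kcal/mol, about the same. The series covers a range of 2.9 kcal/mol between the lowest and the highest value of the barrier in electronic energy above the separated molecules at ωB97M-V/def2-TZVP//B3LYP-D3(BJ)/def2-SVP in the gas phase in the series.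

Which other quantity changes from member to member? The reaction energy is the natural one to ask about. In rising order of the reaction energy in electronic energy between the separate, relaxed molecules of the two sides at ωB97M-V/def2-TZVP//B3LYP-D3(BJ)/def2-SVP in the gas phase: the allyl member, -79.2 kcal/mol, and the methoxymethyl member, -78.4 kcal/mol, and the methyl member, -78.3 kcal/mol, and the ethyl member, -78.2 kcal/mol, about the same; the vinyl member, -74.1 kcal/mol.

Attention can then move to the saddle point itself. By bond order is meant the Wiberg bond order in the IAO basis, at B3LYP-D3(BJ)/def2-SVP. How far have the new bonds come there? The transition state is early in all five members. In figures, on average the two forming bonds stand at 23% of their change in bond order at the transition state of the methoxymethyl member, and on average the two forming bonds stand at 22% of their change in bond order at the transition state of the ethyl member. For the allyl and vinyl azides, on average the two forming bonds stand at 22% of their change in bond order at the transition state of the allyl member, and on average the two forming bonds stand at 22% of their change in bond order at the transition state of the vinyl member. For the last of the five, on average the two forming bonds stand at 22% of their change in bond order at the transition state of the methyl member.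

How evenly do the two bonds form? The optimised structures carry a synchronicity of 0.98 at the transition state of the ethyl member, a synchronicity of 0.95 at the transition state of the methoxymethyl member and a synchronicity of 0.94 at the transition state of the methyl member. The remaining two carry a synchronicity of 0.92 at the transition state of the allyl member and a synchronicity of 0.91 at the transition state of the vinyl member.

The distances give a view of the same geometry. The computed saddle point has lengths of 2.19 Å for N4-C2 and 2.16 Å for N7-C3 at the transition state of the ethyl member, and at the transition state of the ethyl member, N7-C3 and N4-C2 are about equally far along. Turning to the allyl azide, N7-C3 at the transition state of the allyl member, 2.11 Å, is shorter than N4-C2, 2.24 Å, while at the transition state of the allyl member, N7-C3 and N4-C2 are about equally far along. The oxygen-bearing group gives this: N7-C3 at the transition state of the methoxymethyl member, 2.13 Å, is shorter than N4-C2, 2.20 Å, and N7-C3 and N4-C2 are about equally far along at the transition state of the methoxymethyl member. With the methyl group on N4, N4-C2 at the transition state of the methyl member, 2.21 Å, is longer than N7-C3, 2.12 Å, and N7-C3 and N4-C2 are about equally far along at the transition state of the methyl member. The azide with the double bond directly on N4 completes the set: N7-C3 at the transition state of the vinyl member, 2.10 Å, is shorter than N4-C2, 2.23 Å.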